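The groups on the reacting atoms can be read directly from the reaction as drawn, `C[C:5]#[N+:2][N-:9][C:3](c1ccc(C(F)(F)F)cc1)=[CH2:7]>>C[C:5]1=[N:2][N:9]=[C:3](c2ccc(C(F)(F)F)cc2)[CH2:7]1`. C5 carries a methyl group. C3 carries a phenyl ring, and that ring bears a trifluoromethyl group para to its point of attachment. C7 is a methylene end, with two hydrogens and no other substituent. N2 and N9 carry no substituent at all: each is bonded within the chain alone. As drawn, from left to right, this step is a 1,5-electrocyclisation of an N-vinyl nitrile imine.

The reactant is an open chain that runs from C5 through N2, N9 and C3 to C7. C5 and N2 are joined by a triple bond, and C3 and C7 by a double bond. N2 carries a formal positive charge and N9 a formal negative charge. The product is a neutral ring compound, with no formal charge on any atom. Its new ring has five members: two nitrogen atoms side by side and three carbon atoms.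

Between these two structures, the new bond joins the two ends of the chain: C5-C7 forms, and it closes the ring. No bond breaks. C5-N2 drops to a double bond. N9-C3 rises to a double bond. C3-C7 drops to a single bond. N2 and N9 are joined by a single bond in both drawings. Read along the chain, the carbon-carbon double bond of the reactant has given way to a carbon-nitrogen double bond at C3, and a second carbon-nitrogen double bond stands at C5.

The substituents stay where they are. C5 keeps its methyl group and goes from two bonded neighbours to three, with N2 and C7 as its partners in the ring. C3 keeps its phenyl ring, with N9 and C7 as its ring partners. C7 keeps its two hydrogens, goes from one bonded carbon to two, and stands between C5 and C3 as the one ring atom that carries hydrogen. The drawings fix the two ends of the step and leave open where the saddle point stands between them.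

How far a bond has come means the share that it has made of its change in Wiberg bond order between the path's two ends; energies are electronic, at B3LYP-D3(BJ)/def2-SVP, in the gas phase, counted from the minimum at the reactant end of the path. The step has a barrier of 17.5 kcal/mol and a reaction energy of -40.8 kcal/mol. The saddle point in numbers: C5-C7 2.42 Å (bond order 0.32). At the saddle point the forming bond has come 25% of its way; its class, 104 steps computed alike, has a median of 26%, with eight of ten from 25% to 28%: this step lies at the lower edge of that span, within a point of its end. Halved at the median of their reaction energies, -39.9 kcal/mol, these steps show a median of 26% at the saddle points of the more downhill half and of 27% in the other half: within a point of each other: in this class the two halves do not part; this step is of the more downhill half. Taken class by class, 154 classes computed alike: the classes' saddle points lie at a median of 26% in the third with the most downhill median reaction energies (-108.0 kcal/mol to -35.0 kcal/mol), 39% in the middle third, 51% in the third at the uphill end (-10.0 kcal/mol to +38.3 kcal/mol); this step's class, at -39.9 kcal/mol, belongs to the first third; for related steps textbooks know this direction, the more downhill the earlier the saddle point, as the Hammond postulate. Within 2 points of the median of this step's class: there lie eight of ten or more of its steps, and so much a next step of the class has to allow for. With the geometries unchanged, a better level, ωB97M-V/def2-TZVP, gives this step a reaction energy of -51.2 kcal/mol. At ωB97M-V/def2-TZVP the median reaction energy for this step's class would be about -51 kcal/mol in place of -39.9 kcal/mol.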